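How high is the barrier for this loss of dinitrogen, and how much does the number depend on the level of theory?

Good question. Start with what sits around the reacting atoms in `COC(=O)[C@@:7]12[C@H]([Se]C)C[C@@H:5]([CH:6]=[N:1]1)[N:4]=[N:3]2>>COC(=O)[C:7]1=[N:1][CH:6]=[CH:5]C[C@H]1[Se]C.[N:4]#[N:3]`. C7 carries the ester group and is bonded to N1 and to N3. Next to C7 stands a ring carbon with a methylseleno group on it, and that carbon is joined through a methylene group to C5. C5 is bonded to N4 and to C6, and C6 is joined to N1 by a double bond. N3 and N4 are joined by a double bond, and they form the bridge between C7 and C5.

Now read the change from left to right.

The step drawn here, read from left to right, is a retro-Diels-Alder loss of dinitrogen from the bicyclic adduct of an azine and an alkene.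

Two bonds break, C7-N3 and N4-C5, and N3 and N4 leave as dinitrogen, with N3-N4 rising to a triple bond. In the six-membered ring that remains, C7-N1 rises to a double bond, C6-N1 drops to a single bond and C5-C6 rises to a double bond. The ester group stays on C7, and the methylseleno group stays on the neighbouring carbon.

The structures leave three things open. How high is the barrier at the level where the saddle point was found? What do other levels give for this step? How far does each of those numbers lie from the one at the level of the optimisation?

The saddle point and the minima on both sides were optimised at B3LYP-D3(BJ)/def2-SVP in the gas phase, and every other level here is a single point on those structures. For everything that comes, energies are given in electronic energy at B3LYP-D3(BJ)/def2-SVP in the gas phase, unless something else is named, and a barrier is counted from the reactant at its lowest located minimum. The optimised structures have a barrier above the reactant at its lowest located minimum, in electronic energy at B3LYP-D3(BJ)/def2-SVP in the gas phase that comes to 8.8 kcal/mol.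

I take the other levels in the order of their names, one functional after the other and one basis set after the other. The row opens with a barrier above the reactant at its lowest located minimum, in electronic energy at B3LYP/6-31G(d)//B3LYP-D3(BJ)/def2-SVP in the gas phase that comes to 7.0 kcal/mol. Next stands a barrier above the reactant at its lowest located minimum, in electronic energy at B3LYP-D3(BJ)/def2-TZVP//B3LYP-D3(BJ)/def2-SVP in the gas phase that comes to 6.8 kcal/mol. The row ends with a barrier above the reactant at its lowest located minimum, in electronic energy at M06-2X/def2-TZVP//B3LYP-D3(BJ)/def2-SVP in the gas phase that comes to 10.6 kcal/mol.

What about the two sides of the step, with the bicycle on the left and the ring and dinitrogen on the right, each relaxed on its own? The calculation finds a reaction energy between the separate, relaxed molecules of the two sides, in electronic energy at B3LYP-D3(BJ)/def2-SVP in the gas phase that comes to -37.6 kcal/mol. In the same order of levels, the row opens with a reaction energy between the separate, relaxed molecules of the two sides, in electronic energy at B3LYP/6-31G(d)//B3LYP-D3(BJ)/def2-SVP in the gas phase that comes to -42.4 kcal/mol. Next stands a reaction energy between the separate, relaxed molecules of the two sides, in electronic energy at B3LYP-D3(BJ)/def2-TZVP//B3LYP-D3(BJ)/def2-SVP in the gas phase that comes to -43.9 kcal/mol. The row ends with a reaction energy between the separate, relaxed molecules of the two sides, in electronic energy at M06-2X/def2-TZVP//B3LYP-D3(BJ)/def2-SVP in the gas phase that comes to -41.7 kcal/mol.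

That leaves the third question, and the order of levels stays as it was. To begin with, from B3LYP-D3(BJ)/def2-SVP to B3LYP/6-31G(d)//B3LYP-D3(BJ)/def2-SVP the barrier, counted from the reactant at its lowest located minimum, falls by 1.8 kcal/mol; both barriers are in electronic energy in the gas phase. Next, from B3LYP-D3(BJ)/def2-SVP to B3LYP-D3(BJ)/def2-TZVP//B3LYP-D3(BJ)/def2-SVP the barrier, counted from the reactant at its lowest located minimum, falls by 2.0 kcal/mol; both barriers are in electronic energy in the gas phase. Lastly, from B3LYP-D3(BJ)/def2-SVP to M06-2X/def2-TZVP//B3LYP-D3(BJ)/def2-SVP the barrier, counted from the reactant at its lowest located minimum, rises by 1.8 kcal/mol; both barriers are in electronic energy in the gas phase.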